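The forecaster could see the structures and the bonds that change, and it could see no energy, no length and no charge from the calculation. The reaction as drawn is `CC[C:3]#[N+:2][CH2-:9].CCC/[CH:1]=[CH:5]/C>>CCC[C@H:1]1[CH2:9][N:2]=[C:3](CC)[C@@H:5]1C`. The step drawn here, read from left to right, is a 1,3-dipolar cycloaddition of a nitrile ylide to an alkene. Partner A is `[CH2-:9][N+:2]#[C:3]CC`, which bears N2, C3 and C9, and partner B is `C/[CH:5]=[CH:1]/CCC`, which bears C1 and C5. Partner A runs from an ethyl group on C3 through a triple bond to N2, and N2 is bonded to C9. Formal charges stand on this chain, positive on N2 and negative on C9. In partner B a double bond joins C1 and C5, with a propyl group on C1 and a methyl group on C5, drawn trans. Two bonds form, C3-C5 and C9-C1. C5-C1 drops to a single bond, and N2 ends up double-bonded to C3. The product is a five-membered ring containing one nitrogen atom.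

The forecaster reasoned that a dipole of this kind would have a high-lying occupied orbital and would react fastest with an electron-poor alkene. It expected a weaker interaction with partner B, a plain alkene with no activating group. The forecaster argued that the barrier should still be low, given a very reactive dipole and a strongly exothermic addition. It thought that the barrier would stay clear of very small values. The forecaster judged that the step would be asynchronous. The forecaster reasoned that C9, with its negative charge, would be the nucleophilic end (probably a mistake, as in such a nitrile ylide that end is usually the nitrile carbon, C3) and, on that premise, that C9-C1 should be the shorter contact at the transition state. C3 should bend out of its linear arrangement as it became trigonal, and C3-C5 should therefore be the longer contact. A strongly exothermic step with a low barrier should reach its transition state early, with both forming bonds still long.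

The calculated account opens with the separated molecules and their frontier orbitals, starting from the HOMO of partner A at -5.3 eV at B3LYP-D3(BJ)/def2-SVP and the LUMO of partner A at -0.1 eV at B3LYP-D3(BJ)/def2-SVP. Beside these stand the HOMO of partner B at -6.6 eV at B3LYP-D3(BJ)/def2-SVP and the LUMO of partner B at 0.6 eV at B3LYP-D3(BJ)/def2-SVP. Across the pair, the gap from the HOMO of partner A to the LUMO of partner B at B3LYP-D3(BJ)/def2-SVP, 5.9 eV, is smaller than the gap from the HOMO of partner B to the LUMO of partner A at B3LYP-D3(BJ)/def2-SVP, 6.5 eV. Energies come next, and energies are given in electronic energy at ωB97M-V/def2-TZVP//B3LYP-D3(BJ)/def2-SVP in the gas phase and a barrier is counted from the separated molecules, unless something else is named. The calculation gives a -76.8 kcal/mol reaction energy in electronic energy between the separate, relaxed molecules of the two sides at ωB97M-V/def2-TZVP//B3LYP-D3(BJ)/def2-SVP in the gas phase. The path to that product crosses a barrier of 8.6 kcal/mol in electronic energy above the separated molecules at ωB97M-V/def2-TZVP//B3LYP-D3(BJ)/def2-SVP in the gas phase. The blind forecast of 11.0 kcal/mol for the barrier in electronic energy above the separated molecules at ωB97M-V/def2-TZVP//B3LYP-D3(BJ)/def2-SVP in the gas phase proved 2.4 kcal/mol too high.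

The geometry of the saddle point comes next. The optimised structure has C3-C5 measuring 2.42 Å at the transition state. The forecast of 2.45 Å for C3-C5 proved 0.03 Å too long, which counts as a hit. The second new contact shows C9-C1 measuring 2.50 Å. The forecast of 2.25 Å for C9-C1 proved 0.25 Å too short. The guess that C9-C1 would be the shorter contact and C3-C5 the longer did not hold. The closed ring has C3-C5 measuring 1.53 Å at the product end of the path and C9-C1 measuring 1.55 Å.

Electrons are the next question, and by bond order is meant the Wiberg bond order in the IAO basis, by charge the IAO charge, at B3LYP-D3(BJ)/def2-SVP. The reacting carbons of partner A start with -0.07 e on C3 at the reactant end of the path and -0.30 e on C9. The same atoms then carry 0.04 e on C3 at the transition state and -0.25 e on C9. Between the partners, partner A has given up 0.09 e of charge at the transition state, and partner B has taken up 0.09 e of charge at the transition state.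

How far the bonds have come remains to be read. The forming bonds stand at a bond order of 0.23 for C3-C5 at the transition state and a bond order of 0.24 for C9-C1. The two other bonds on the path show a bond order of 1.66 for C5-C1 and a bond order of 1.43 for C9-N2. On average the two forming bonds stand at 24% of their change in bond order. At the transition state, C9-C1 and C3-C5 are about equally far along, with a synchronicity of 1.00 at the transition state. The step is thus more synchronous than the forecaster expected. Along the path the bonds change in one stage. The blind forecast that the transition state would be early holds: the saddle point is early.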